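`C[Se@@:3]([CH2:8][C:9](C(F)(F)C(F)(F)F)=[CH2:7])=[O:6]`

Which bonds change in this allylic selenoxide, and what barrier does the step have?

Let us begin with what the drawing puts on the reacting atoms: selenium Se3 carries a methyl group, the oxygen O6 and the methylene carbon C8, and C8 is joined to C9, which bears a pentafluoroethyl group and a double bond to the terminal methylene carbon C7, as in `C[Se@@:3]([CH2:8][C:9](C(F)(F)C(F)(F)F)=[CH2:7])=[O:6]>>C[Se:3][O:6][CH2:7][C:9](C(F)(F)C(F)(F)F)=[CH2:8]`. The step drawn here, read from left to right, is a [2,3]-sigmatropic rearrangement of an allylic sulfoxide or selenoxide (the Mislow-Evans type).

Stay with the reactant for a moment. The allyl unit is the chain C8, C9, C7. Its C8 end is tied to selenium, and its C7 end carries two hydrogens and has no other neighbour beyond C9. C9 has no hydrogen; its third neighbour is the carbon of the pentafluoroethyl group, which holds two fluorines and is linked to a trifluoromethyl group. The fluorines stand on those two carbons, and C7 and C8 carry none. The drawing also gives Se3 a defined configuration. The methyl group on Se3 and the pentafluoroethyl group on C9 stay attached throughout.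

Now the changes. C7-O6 forms as a new bond between the free end of the allyl unit and the oxygen. C8-Se3 breaks. Se3-O6, drawn double in the reactant, drops to a single bond. Along the carbon chain, C9-C8 rises to a double bond and C7-C9 drops to a single bond. At the saddle point the reacting atoms Se3, O6, C7, C9 and C8 form a ring of five atoms.

What is new in the product is an oxygen bridge: Se3 now bears the methyl group and O6, O6 bears C7, and C8 is the methylene end of the double bond.

Gas phase, electronic energies, barriers from the reactant at its lowest located minimum; the geometries come from B3LYP-D3(BJ)/def2-SVP. Between B3LYP/def2-SVP and B3LYP-D3(BJ)/def2-SVP this step's barrier moves by -1.3 kcal/mol: from 8.5 kcal/mol to 7.2 kcal/mol. Eight of ten of the 63 steps of its class computed alike show a move between -1.4 kcal/mol and 0.0 kcal/mol, with a median of -0.8 kcal/mol: this step lies inside that span. What to allow for on a next step of this class computed alike: 0.8 kcal/mol around the barrier at B3LYP/def2-SVP with the class's median added, as in eight of ten or more of these steps. For this step the sum is 7.7 kcal/mol and the barrier at B3LYP-D3(BJ)/def2-SVP 7.2 kcal/mol: 0.5 kcal/mol apart, within the allowance; with nothing added the two barriers lie 1.3 kcal/mol apart; this step is one of the 63 steps counted.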